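`CO/[CH:6]=[CH:8]\[O:9][CH2:5][CH:4]=[CH2:7]>>CO[C@@H:6]([CH2:7][CH:4]=[CH2:5])[CH:8]=[O:9]`

As drawn, the reactant is an allyl vinyl ether whose vinyl part also carries a methoxy group; the product is an aldehyde with the allyl group on the carbon next to the carbonyl, which keeps the methoxy group. One bond forms, C6-C7, and one bond breaks, O9-C5. The reacting atoms make a ring of six at the transition state, a chair.

Atom by atom, the IAO charge, at B3LYP-D3(BJ)/def2-SVP, in e at the reactant end of the path, then at the transition state, then at the product end: C6 0.01, 0.05, 0.06; C8 -0.05, 0.06, 0.25; O9 -0.35, -0.43, -0.37; C5 -0.03, -0.15, -0.29; C4 -0.13, -0.17, -0.13; C7 -0.28, -0.24, -0.26.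

C5 is the methylene carbon of the allyl group, bonded in the reactant to the ether oxygen O9 and to the vinylic carbon C4. In the calculation, on the way to the transition state C5 has become more negative by 0.12 e: the largest such shift among the labelled atoms.

C8 is the vinyl carbon that holds the ether oxygen O9 and ends as the carbonyl carbon of the aldehyde. The computed charges show that among the labelled atoms C8 has become more positive by 0.11 e on the way to the transition state, more than any other.

Bond by bond, the Wiberg order (IAO basis, at B3LYP-D3(BJ)/def2-SVP) at the reactant end of the path, the transition state, the product end: C6-C7 0.00, 0.25, 0.95; O9-C5 0.94, 0.39, 0.00; C8-O9 1.02, 1.40, 1.93; C5-C4 1.02, 1.42, 1.97; C6-C8 1.77, 1.41, 0.96; C4-C7 1.97, 1.54, 1.03.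

O9-C5 is the link between the ether oxygen and the allyl methylene; C6-C7 joins the methoxy-bearing carbon to the terminal methylene of the allyl group. By the bond orders, of the bonds that form or break, O9-C5, which breaks, has come furthest at the transition state, 59% of its change in bond order, and C6-C7, which forms, least, 26%.

The synchronicity at the transition state is 0.61: it is counted only over the bonds that form or break (C6-C7 and O9-C5), not over those that only change their order, and 1 would mean that all of them have gone through the same share of their change in bond order.

Added up over the changing bonds that end at one atom, the Wiberg orders at the reactant end of the path, at the transition state and at the product end come to: C5 (O9-C5 and C5-C4): 1.96, 1.81, 1.97, lowest at the transition state; C8 (C8-O9 and C6-C8): 2.79, 2.81, 2.89, at the transition state neither lowest nor highest by as much as 0.10.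

For this shift of the allyl group from O9 to C6 the calculation gives a barrier of 29.8 kcal/mol in electronic energy above the reactant at its lowest located minimum at ωB97M-V/def2-TZVP//B3LYP-D3(BJ)/def2-SVP in the gas phase.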